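`COc1ccc([C:5]2=[N:6][C@@H:9](C)[CH2:7]2)cc1`

The question is how the four-membered ring of the reactant below opens, how high the barrier of that step stands, and what the path between the two ends looks like.

The reactant is a four-membered ring that contains one nitrogen atom and three carbon atoms. C5 carries a para-methoxyphenyl group and is joined to N6 by a double bond. N6 has no substituent and is bonded on its other side to C9. C9 is the stereocentre of the ring: it carries a methyl group and one hydrogen. C7 is the methylene group of the ring, and it links C9 back to C5. The aryl group sits on the carbon of the double bond, and the methyl group sits on the carbon next to the nitrogen.

The reaction as drawn is `COc1ccc([C:5]2=[N:6][C@@H:9](C)[CH2:7]2)cc1>>COc1ccc([C:5](/[N:6]=[CH:9]/C)=[CH2:7])cc1`. The step drawn here, read from left to right, is a four-electron ring opening of a 1-azetine.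

Reading across the arrow, C7-C9 breaks, C7-C5 rises to a double bond, N6-C9 rises to a double bond, and C5-N6 drops to a single bond. The open chain then has C5 carrying the aryl group and a terminal methylene, with N6 joining C5 to C9, and C9 carrying the methyl group and one hydrogen.

What follows is electronic energy at B3LYP-D3(BJ)/def2-SVP in the gas phase wherever nothing else is named, with each barrier counted from the minimum at the reactant end of the path. The bond orders are of Wiberg's kind, in the IAO basis.

The bond to watch along the path is C7-C9, the ring bond that breaks. In the calculation, 26% into the stretch of the path in which the bonds change, the electronic energy at B3LYP-D3(BJ)/def2-SVP in the gas phase stands at 30.0 kcal/mol above the minimum at the reactant end of the path; C7-C9 is 2.02 Å long (bond order 0.73).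

Where does the transition state lie? The transition state lies at 37% of the stretch of the path in which the bonds change.

How high is the barrier at that point? The climb comes out as a 32.4 kcal/mol barrier in electronic energy above the minimum at the reactant end of the path at B3LYP-D3(BJ)/def2-SVP in the gas phase. Beside it stands a 35.1 kcal/mol barrier in electronic energy above the minimum at the reactant end of the path at ωB97M-V/def2-TZVP//B3LYP-D3(BJ)/def2-SVP in the gas phase.

How far have the bond changes come there? Judged by how far the bond changes have come, the transition state is central.

At which point does C7-C9 reach the middle of its change? C7-C9 reaches half of its change at 40% of the stretch of the path in which the bonds change.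

In how many stages do the bonds change? Along the path the bonds change in one stage.

On the other side of the transition state, the bond to look at is C7-C9 again, the link between C9 and the methylene carbon. Then, 95% into the stretch of the path in which the bonds change, the electronic energy at B3LYP-D3(BJ)/def2-SVP in the gas phase stands at 12.2 kcal/mol above the minimum at the reactant end of the path; C7-C9 is 2.60 Å long (bond order 0.11).

The point at 95% of that stretch is not the path's end: its energy stands 16.0 kcal/mol above the minimum at the product end of the path. The step as drawn has a reaction energy in electronic energy between the minima at the two ends of the path at B3LYP-D3(BJ)/def2-SVP in the gas phase that comes to -3.8 kcal/mol.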